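Begin at the reactant end of the path, before any bond has started to change. Which molecule stands there, and which stands at the other end? The reaction as drawn is `Cl[C:2]1=[CH:8][CH2:6][CH2:3]1>>Cl[C:2]([CH:8]=[CH2:6])=[CH2:3]`.

As drawn, from left to right, this step is an electrocyclic ring opening of a cyclobutene.

What is the reactant? It is a chlorinated cyclobutene: a ring of four carbon atoms, which run C2, C8, C6, C3 around the ring, with C3 bonded back to C2. C2 and C8 carry the one double bond of the ring. C6 and C3 are the two saturated ring atoms.

What is the product? It is an open chain of the same four carbon atoms, now in the order C3, C2, C8, C6, and no ring remains. It is a diene: a double bond at each end of the chain and a single bond between the two.

Which bonds change? C6-C3 breaks, and this is the one ring bond between the two saturated atoms. C6-C8 rises to a double bond. C2-C3 rises to a double bond. C8-C2 drops to a single bond. No bond forms between atoms that were apart: each pair joined in the product is already joined in the reactant. Three of the four changes are thus changes of order in bonds that stay.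

What do the reacting atoms bear? All four carbon atoms of the molecule take part. C2 bears the chlorine and no hydrogen. C8 bears one hydrogen. C6 and C3 are methylene groups in the ring, and each becomes a methylene end of the diene. The chlorine is the one substituent other than hydrogen, and the carbon-chlorine bond is among none of the changes: the chlorine stays on C2 from one end of the path to the other. No hydrogen moves either.

How do the two ends of the breaking bond differ? C3 is bonded directly to the chlorine-bearing C2. C6 is bonded to C8, which bears hydrogen, and it stands two bonds from C2. The two double bonds of the product differ in the same way: the one at C2-C3 has the chlorine on it, and the one at C6-C8 has hydrogen alone.

At B3LYP-D3(BJ)/def2-SVP in the gas phase: electronic energies, counted from the minimum at the reactant end of the path; a bond's progress is the share made of its change in Wiberg bond order between the path's two ends. 35.9 kcal/mol up to the saddle point, -6.2 kcal/mol from end to end of the path. The saddle point in numbers: C6-C3 2.17 Å (bond order 0.60). There the breaking bond has come 42% of its way; in its class, 210 steps computed alike, the median is 45% and eight of ten lie between 41% and 49%: this step lies at the lower edge of that span, within a point of its end. These steps split at their median reaction energy, -9.5 kcal/mol: the more downhill half has its saddle points at a median of 46%, the other half at 43%: 3 points apart, the more downhill half the further along, but step by step no tie bears it out (a correlation of +0.08 between reaction energy and progress): in this class the two halves do not part clearly; this step is of the less downhill half. Beside two other classes computed alike, from the most downhill on, each with its median reaction energy and the median of how far the bonds have come at its saddle points: 273 steps of the kind a 1,3-dipolar cycloaddition of a nitrile imine to an alkene: -56.0 kcal/mol, 23%; 54 steps of the kind a ring closure of an alpha-diazoimine to a 1,2,3-triazole: -22.4 kcal/mol, 20%; this step's own class, 210 steps: -9.5 kcal/mol, 45%. On a next step of this step's class allow for 4 points to either side of the class's median: eight of ten or more of its steps lie within that.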